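In `[CH3:4][OH:8].C[C:1](C)=[N:6]c1cccnc1>>[CH2:4]=[O:8].C[CH:1](C)[NH:6]c1cccnc1`, the bonds H4-C1 and H8-N6 have to be made, and the bonds H4-C4 and O8-H8 have to be broken. As drawn, from left to right, this step is an uncatalysed transfer of two hydrogens from an alcohol to an imine. The alcohol `[CH3:4][OH:8]` is methanol. Its carbon, C4, bears three hydrogens, and H4 is the one of these that leaves; its oxygen, O8, bears H8 and is joined to C4 by a single bond. The imine `C[C:1](C)=[N:6]c1cccnc1` has a double bond between carbon C1 and nitrogen N6. C1 bears two methyl groups and no hydrogen, and N6 bears a pyridine ring and no hydrogen. The pyridine ring has six members, five carbons and one nitrogen. The ring carbon attached to the imine nitrogen is separated from the ring nitrogen by one further ring carbon, and the ring nitrogen bears no substituent. H4 passes from carbon C4 to carbon C1, and H8 passes from oxygen O8 to nitrogen N6. Each of the two atoms of the imine double bond thus receives one hydrogen, the carbon from the carbon of the alcohol and the nitrogen from its oxygen. No bond of the ring and no bond to a methyl group changes. C4-O8 rises to a double bond in `[CH2:4]=[O:8]`, formaldehyde, whose carbon keeps its two other hydrogens. C1-N6 drops to a single bond in the secondary amine `C[CH:1](C)[NH:6]c1cccnc1`, where C1 now bears the former H4 and N6 bears the former H8. Counted from the separated molecules: electronic energies, gas phase, geometries from B3LYP-D3(BJ)/def2-SVP throughout. This step's barrier is 31.1 kcal/mol at M06-2X/def2-TZVP and 30.6 kcal/mol at ωB97M-V/def2-TZVP: it moves by -0.5 kcal/mol. In its class, 76 steps computed alike, the same change comes to -0.2 kcal/mol in the median and to between -0.6 kcal/mol and +0.1 kcal/mol in eight of ten: this step lies inside that span. A small median move, -0.2 kcal/mol: what counts on a next step of this class computed alike is the allowance, 0.4 kcal/mol around the barrier at M06-2X/def2-TZVP with the median added: it held in eight of ten or more of these steps. For this step too the sum came within the allowance: 30.9 kcal/mol, 0.3 kcal/mol from its barrier at ωB97M-V/def2-TZVP; taken as it is, the barrier at M06-2X/def2-TZVP misses that at ωB97M-V/def2-TZVP by 0.5 kcal/mol; this step is itself among the 76 steps counted.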